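In `C/[N:4]=[N+:1](\C)[N-:3]c1ccc(Br)cc1.Br[C:9]#[CH:5]>>C[N:4]1[N:1](C)[N:3](c2ccc(Br)cc2)[C:9](Br)=[CH:5]1`, methyl groups sit on N4 and on the central N1, a bromophenyl ring sits on N3, bromine sits on C9 and hydrogen on C5. The step drawn here, read from left to right, is a 1,3-dipolar cycloaddition of an azimine to an alkyne. The new bonds are N4-C5 and N3-C9, and the product is a five-membered ring of N1, N3, N4, C5 and C9. N4-N1 drops to a single bond, and the C5-C9 triple bond becomes the double bond of the ring.

The forecaster reasoned that the methyl on N4 and the aryl on N3 made the dipole electron-rich and high-lying. The alkyne was thought to be small and somewhat electron-poor. The forecaster expected the filled orbital of the dipole and the empty pi orbital of the alkyne to be the main interaction. It judged that the pairing of N3 with the bromine-bearing C9 would weaken the electronic match. The barrier should then lie below that of an azide with the same alkyne. The forecaster argued that azimines were poorly stabilised dipoles with a weak nitrogen framework. It expected the trade of two pi bonds for two strong carbon-nitrogen sigma bonds to make the step more exothermic than the azide case.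

What follows is electronic energy at ωB97M-V/def2-TZVP on geometries from B3LYP-D3(BJ)/def2-SVP in the gas phase wherever nothing else is named, with each barrier counted from the separated molecules. The calculation gives a barrier of 15.2 kcal/mol in electronic energy above the separated molecules at ωB97M-V/def2-TZVP//B3LYP-D3(BJ)/def2-SVP in the gas phase. As for this climb, the blind forecast of 14.0 kcal/mol for the barrier in electronic energy above the separated molecules at ωB97M-V/def2-TZVP//B3LYP-D3(BJ)/def2-SVP in the gas phase was 1.2 kcal/mol too low, which counts as a hit.

Next in line stands a barrier of 15.9 kcal/mol in electronic energy with zero-point energy above the separated molecules at ωB97M-V/def2-TZVP//B3LYP-D3(BJ)/def2-SVP in the gas phase. Going from electronic energy to electronic energy with zero-point energy at B3LYP-D3(BJ)/def2-SVP in the gas phase moves the barrier, counted from the separated molecules, by 0.7 kcal/mol, which counts as about the same. Then comes a barrier of 15.4 kcal/mol in enthalpy above the separated molecules at ωB97M-V/def2-TZVP//B3LYP-D3(BJ)/def2-SVP in the gas phase. Going from electronic energy to enthalpy at B3LYP-D3(BJ)/def2-SVP in the gas phase moves the barrier, counted from the separated molecules, by 0.2 kcal/mol, which counts as about the same. Free energy enters with a barrier of 27.5 kcal/mol in free energy (harmonic, 1 atm) above the separated molecules at ωB97M-V/def2-TZVP//B3LYP-D3(BJ)/def2-SVP in the gas phase. Going from electronic energy to free energy (harmonic, 1 atm) at B3LYP-D3(BJ)/def2-SVP in the gas phase raises the barrier, counted from the separated molecules, by 12.2 kcal/mol. The treatment of the low modes leads to a barrier of 28.1 kcal/mol in free energy (low modes after Grimme, 1 atm) above the separated molecules at ωB97M-V/def2-TZVP//B3LYP-D3(BJ)/def2-SVP in the gas phase.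

A standard state names the reference at which every species is taken: a free energy for dissolved molecules refers to a fixed concentration, one for a gas to a fixed pressure. On the concentration footing the calculation has a barrier of 25.6 kcal/mol in free energy (harmonic, 1 M) above the separated molecules at ωB97M-V/def2-TZVP//B3LYP-D3(BJ)/def2-SVP in the gas phase. The low-mode treatment on that footing comes to a barrier of 26.2 kcal/mol in free energy (low modes after Grimme, 1 M) above the separated molecules at ωB97M-V/def2-TZVP//B3LYP-D3(BJ)/def2-SVP in the gas phase.

A second starting point stands at the reactant end of the path, where the two molecules already lie in contact. From there the saddle point stands at a barrier of 20.0 kcal/mol in electronic energy above the complex of the two partners at ωB97M-V/def2-TZVP//B3LYP-D3(BJ)/def2-SVP in the gas phase. The same zero carries a barrier of 21.9 kcal/mol in free energy (low modes after Grimme, 1 atm) above the complex of the two partners at ωB97M-V/def2-TZVP//B3LYP-D3(BJ)/def2-SVP in the gas phase. Counted from the complex of the two partners the barrier in electronic energy at B3LYP-D3(BJ)/def2-SVP in the gas phase is 6.2 kcal/mol higher than counted from the separated molecules. One caution: in a basis of this size each partner borrows the other's basis functions once the two are close, which lowers the complex and the transition state by a few kcal/mol against the separated molecules (basis-set superposition).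

The step shows a reaction energy of -48.9 kcal/mol in electronic energy between the minima at the two ends of the path at ωB97M-V/def2-TZVP//B3LYP-D3(BJ)/def2-SVP in the gas phase. The path also has a reaction energy of -46.3 kcal/mol in electronic energy between the minima at the two ends of the path at B3LYP-D3(BJ)/def2-SVP in the gas phase. The full step has a reaction energy of -60.4 kcal/mol in electronic energy between the separate, relaxed molecules of the two sides at ωB97M-V/def2-TZVP//B3LYP-D3(BJ)/def2-SVP in the gas phase. The blind forecast of -48.0 kcal/mol for the reaction energy in electronic energy between the separate, relaxed molecules of the two sides at ωB97M-V/def2-TZVP//B3LYP-D3(BJ)/def2-SVP in the gas phase was 12.4 kcal/mol too high.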